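`FC(F)(F)[C:1]#[N+:8][O-:3].O=[N+]([O-])/[CH:6]=[CH:5]/C1CC1`

Let me list the bonds. C1-C5 forms. O3-C6 forms. These are the only new bonds, and no bond is cut outright. C1-N8 drops to a double bond, and C5-C6 drops to a single bond.

Now the molecules. One partner is `FC(F)(F)[C:1]#[N+:8][O-:3]`. C1 carries the trifluoromethyl group and is triply bonded to N8. N8 bears a formal positive charge and O3 a formal negative one. The chain C1, N8, O3 gives me three atoms.

The other partner is `O=[N+]([O-])/[CH:6]=[CH:5]/C1CC1`. C6 holds the nitro group. C5 holds the cyclopropyl ring. The two carbons share a double bond with the trans arrangement as drawn. That gives me two atoms.

Three atoms and two atoms close a ring. The product is `O=[N+]([O-])[C@H:6]1[O:3][N:8]=[C:1](C(F)(F)F)[C@@H:5]1C1CC1`. I trace its ring: C6, O3, N8, C1, C5, and back to C6. Five members. The nitro carbon ends up next to oxygen. The cyclopropyl carbon ends up next to the carbon with the trifluoromethyl group. Both C5 and C6 become stereocentres in the drawing.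

I write down what is open. Where along the path does the transition state lie? Do the two new bonds change together or one after the other? How high is the barrier? Where does the energy stand at the product end?

I need conventions before any number. For the energies, what follows is electronic energy at B3LYP-D3(BJ)/def2-SVP in the gas phase wherever nothing else is named, with each barrier counted from the complex of the two partners. For the bonds, by bond order is meant the Wiberg bond order in the IAO basis.

I walk the path from the reactant end. I want a point on the climb, and there I look at both gaps across the ring, carbon to carbon and oxygen to carbon. In the calculation, 26% into the stretch of the path in which the bonds change, the electronic energy at B3LYP-D3(BJ)/def2-SVP in the gas phase stands at 14.7 kcal/mol above the complex of the two partners; C1-C5 is 2.21 Å long (bond order 0.25), O3-C6 is 2.42 Å long (0.15).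

Next I look for the top. As the computed path has it, the transition state comes at 32% of the stretch of the path in which the bonds change. The reacting atoms form a ring of five atoms there. How does that place count against the bond changes? Judged by how far the bond changes have come, the transition state is early.

Now the height. The path's own level yields a barrier in electronic energy above the complex of the two partners at B3LYP-D3(BJ)/def2-SVP in the gas phase that comes to 15.1 kcal/mol. A single-point check on the same geometry returns a barrier in electronic energy above the complex of the two partners at ωB97M-V/def2-TZVP//B3LYP-D3(BJ)/def2-SVP in the gas phase that comes to 17.2 kcal/mol.

Next the sequence. I have two new bonds and one ring closure. Is there a stop on the way? The path has a single stage. And the order within it? Along the path C1-C5 changes before O3-C6.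

I want that pinned to positions. On the carbon side, C1-C5 is half changed at 42% of the stretch of the path in which the bonds change. On the oxygen side, O3-C6 is half changed at 59% of that stretch.

One thing remains, the product end. I look at the same two contacts again, now as ring bonds, and at the energy. At the close of the computed path, 100% into the stretch of the path in which the bonds change, the electronic energy at B3LYP-D3(BJ)/def2-SVP in the gas phase stands at 31.9 kcal/mol below the complex of the two partners; C1-C5 is 1.55 Å long (bond order 0.96), O3-C6 is 1.51 Å long (0.91).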